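On seeing the two structures, the forecaster thought of a dipole closing onto a triple bond in a single event. It reasoned that the two new sigma bonds would be made in one step but unevenly.

What do the drawings themselves say? To name the molecules, partner A is `C=CC[N+:5](=[CH2:8])[O-:6]`, which bears N5, O6 and C8, and partner B is `[CH:7]#[C:4]C(C)=O`, which bears C4 and C7. In partner A the nitrogen N5 carries an allyl group, a formally negative oxygen O6 and a methylene carbon C8. In partner B the carbon C4 carries the acetyl group and C7 is the terminal carbon with its hydrogen. The whole change is `C=CC[N+:5](=[CH2:8])[O-:6].CC(=O)[C:4]#[CH:7]>>C=CC[N:5]1[CH2:8][C:4](C(C)=O)=[CH:7][O:6]1`. The bonds C8-C4 and O6-C7 are the two new bonds. The drawn product is a ring of five atoms, made up of N5, C8, C4, C7 and O6, with the allyl group still on nitrogen and the acetyl group still on C4.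

Which of the forming contacts should be tighter at the saddle point? The forecaster argued that the acetyl group would make the terminal alkyne carbon the electrophilic site. It reasoned that the oxygen of the dipole would carry the greater part of the nucleophilic character, so that the oxygen-carbon contact should be the shorter one. The carbon-carbon contact was expected to stay longer. In the forecaster's view the allyl group would be a spectator.

How high should the climb be, and where on the path should its top lie? The forecaster reasoned that an unsubstituted dipole carbon would make the dipole reactive and that the acetyl group would bring down the acceptor orbital of the alkyne. The forecaster expected the reaction to release a great deal of energy, so the transition state should come early, with both forming bonds still long.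

Now the geometry of the optimised saddle point, where the reacting atoms form a ring of five atoms. The carbon-carbon contact appears as C8-C4 at 2.33 Å at the transition state. For this distance, the forecast of 2.30 Å for C8-C4 was 0.03 Å too short, which counts as a hit.

The oxygen-carbon contact comes next, and the calculation finds O6-C7 at 1.92 Å. The forecast of 2.12 Å for O6-C7 was 0.20 Å too long.

How far have the bonds changed at that point? A word on the measure: bond orders are Wiberg bond orders in the IAO basis, at B3LYP-D3(BJ)/def2-SVP. By that measure the bond order of O6-C7 at the transition state, 0.42, is larger than that of C8-C4, 0.27. Expressed as progress, C8-C4 stands at 26% of its change in bond order at the transition state, and O6-C7 stands at 35% of its change in bond order. The triple bond of partner B shows up as C4-C7 with a bond order of 2.39, and within partner A there is C8-N5 with a bond order of 1.46. Over the whole path, along the path the bonds change in one stage. On average the two forming bonds stand at 31% of their change in bond order at the transition state. On the place of the saddle point along the path, the blind forecast that the transition state would be early holds: the saddle point is early.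

What do the frontier orbitals of the two molecules look like? Here the gap from the HOMO of partner A to the LUMO of partner B at B3LYP-D3(BJ)/def2-SVP, 4.4 eV, is smaller than the gap from the HOMO of partner B to the LUMO of partner A at B3LYP-D3(BJ)/def2-SVP, 6.6 eV.

The energies remain, and their convention is this: what follows is electronic energy at ωB97M-V/def2-TZVP on geometries from B3LYP-D3(BJ)/def2-SVP in the gas phase wherever nothing else is named, with each barrier counted from the separated molecules. Between the two ends of the reaction lies a reaction energy of -58.3 kcal/mol in electronic energy between the separate, relaxed molecules of the two sides at ωB97M-V/def2-TZVP//B3LYP-D3(BJ)/def2-SVP in the gas phase.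

What does it cost to bring the partners into shape? Bending the dipole takes 12.0 kcal/mol of electronic energy to distort partner A into its transition-state shape at B3LYP-D3(BJ)/def2-SVP in the gas phase. Bending the alkyne takes 9.4 kcal/mol of electronic energy to distort partner B into its transition-state shape at B3LYP-D3(BJ)/def2-SVP in the gas phase. Against these costs stands an electronic interaction energy of -20.0 kcal/mol between the two distorted partners at the transition state at B3LYP-D3(BJ)/def2-SVP in the gas phase.

How high, finally, is the top? On the level of the geometry itself one obtains a barrier of 1.3 kcal/mol in electronic energy above the separated molecules at B3LYP-D3(BJ)/def2-SVP in the gas phase. The refined energy yields a barrier of 7.0 kcal/mol in electronic energy above the separated molecules at ωB97M-V/def2-TZVP//B3LYP-D3(BJ)/def2-SVP in the gas phase. As to that height, the blind forecast of 12.0 kcal/mol for the barrier in electronic energy above the separated molecules at ωB97M-V/def2-TZVP//B3LYP-D3(BJ)/def2-SVP in the gas phase was 5.0 kcal/mol too high.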